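The reactant is an acetal carbon that carries a vinyl group, a trifluoromethoxy group and an isopropenyl ether oxygen; the product is a methyl ketone joined through two methylene groups to an enol ether that keeps the trifluoromethoxy group. The labelled reaction is `C[C:9]([O:1][C@H:4](OC(F)(F)F)[CH:5]=[CH2:6])=[CH2:2]>>C[C:9](=[O:1])[CH2:2][CH2:6]/[CH:5]=[CH:4]\OC(F)(F)F`. As drawn, C2-C6 forms and O1-C4 breaks, and the reacting atoms make up a ring of six atoms at the transition state, in a boat shape.

In e, and in the order reactant end of the path, transition state, product end, the labelled atoms bear these IAO charges, at B3LYP-D3(BJ)/def2-SVP: C2 -0.39, -0.34, -0.29; C9 0.21, 0.29, 0.39; O1 -0.35, -0.45, -0.40; C4 0.26, 0.19, 0.03; C5 -0.15, -0.20, -0.17; C6 -0.27, -0.22, -0.24. O1 is the ether oxygen of the drawing, placed between the isopropenyl carbon and the acetal carbon, and it ends as the carbonyl oxygen of the ketone; on the way to the transition state O1 has become more negative by 0.10 e: the largest such shift among the labelled atoms. By the transition state about half of the shift in charge on the labelled atoms has taken place.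

Once more in the order reactant end of the path, transition state, product end, the bonds that change have these Wiberg orders (IAO basis, at B3LYP-D3(BJ)/def2-SVP): C2-C6 0.00, 0.31, 1.00; O1-C4 0.97, 0.39, 0.00; C9-O1 1.01, 1.36, 1.88; C4-C5 0.99, 1.34, 1.88; C2-C9 1.85, 1.49, 0.98; C5-C6 1.97, 1.54, 1.03. O1-C4 is the bond from the ether oxygen to the acetal carbon, and C2-C6 joins the two terminal methylene carbons, one of the isopropenyl group and one of the vinyl group; at the transition state O1-C4, which breaks, has gone through 59% of its change in bond order, the most among the bonds that form or break, and C2-C6, which forms, through 30%, the least. A synchronicity of 1 would mean that the bonds that form or break (C2-C6 and O1-C4) have all gone through the same share of their change in bond order at the transition state; it is 0.68, and the bonds that only change their order are not counted in it. Two of the changing bonds end at O1, the one to the acetal carbon and the one to the isopropenyl carbon. The Wiberg orders of an atom's own changing bonds, summed at the reactant end of the path, then at the transition state, then at the product end: O1 (O1-C4 and C9-O1): 1.98, 1.75, 1.88, with its lowest value at the transition state. For the passage of the allyl vinyl ether through this six-membered boat, the calculation gives a barrier in electronic energy above the reactant at its lowest located minimum at ωB97M-V/def2-TZVP//B3LYP-D3(BJ)/def2-SVP in the gas phase that comes to 35.9 kcal/mol.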